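Six atoms make up the ring in which the bonds change at the saddle point of the step `C[C:4](C)(/[CH:9]=[CH:3]/c1cccc(C#N)c1)[O:8][C:2]#[N:1]>>C[C:4](C)=[CH:9][C@@H:3](c1cccc(C#N)c1)[N:1]=[C:2]=[O:8]`: N1, C2, O8, C4, C9 and C3. In the reactant, O8 links the cyano carbon C2 to C4, a carbon that bears two methyl groups. C4 is attached to C9, and C9 is joined by a double bond to C3, which carries the cyano-substituted benzene ring. Reading the two sides of the arrow, N1-C3 forms and O8-C4 breaks. C9-C3 drops to a single bond, while C4-C9 rises to a double bond. C2-O8 also rises to a double bond, and N1-C2 goes from a triple bond to a double bond. In the product, C3 bears a hydrogen, N1, C9 and the benzene ring.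

As drawn, from left to right, this step is a [3,3]-sigmatropic rearrangement of an allylic cyanate or thiocyanate to an isocyanate or isothiocyanate.

The saddle point and the minima on both sides were optimised at B3LYP-D3(BJ)/def2-SVP, and every other level named here is a single point on those structures. How high is the barrier of this step, what is its reaction energy, and how far does each number differ from level to level? Here the level is B3LYP-D3(BJ)/def2-SVP in the gas phase, energies are told in electronic energy and a barrier is measured from the reactant at its lowest located minimum, save where something else is named. The calculation finds a 9.0 kcal/mol barrier at B3LYP-D3(BJ)/def2-SVP in the gas phase, in electronic energy, above the reactant at its lowest located minimum. For the whole step there is a reaction energy of -25.2 kcal/mol at B3LYP-D3(BJ)/def2-SVP in the gas phase, in electronic energy, between the reactant and the product, each at its lowest located minimum.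

The next level differs from the geometry's own in its basis set alone. It gives an 8.3 kcal/mol barrier at B3LYP-D3(BJ)/6-31G(d)//B3LYP-D3(BJ)/def2-SVP in the gas phase, in electronic energy, above the reactant at its lowest located minimum. With it comes a reaction energy of -22.3 kcal/mol at B3LYP-D3(BJ)/6-31G(d)//B3LYP-D3(BJ)/def2-SVP in the gas phase, in electronic energy, between the reactant and the product, each at its lowest located minimum. From B3LYP-D3(BJ)/def2-SVP to B3LYP-D3(BJ)/6-31G(d)//B3LYP-D3(BJ)/def2-SVP the barrier, counted from the reactant at its lowest located minimum, moves by 0.7 kcal/mol: the two values count as about the same; both barriers are in electronic energy in the gas phase.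

The following two levels share a basis set and differ in functional. The first of them gives an 11.0 kcal/mol barrier at PBE0-D3(BJ)/def2-TZVP//B3LYP-D3(BJ)/def2-SVP in the gas phase, in electronic energy, above the reactant at its lowest located minimum. Its figure for the whole step is a reaction energy of -25.3 kcal/mol at PBE0-D3(BJ)/def2-TZVP//B3LYP-D3(BJ)/def2-SVP in the gas phase, in electronic energy, between the reactant and the product, each at its lowest located minimum. From B3LYP-D3(BJ)/def2-SVP to PBE0-D3(BJ)/def2-TZVP//B3LYP-D3(BJ)/def2-SVP the barrier, counted from the reactant at its lowest located minimum, rises by 2.0 kcal/mol; both barriers are in electronic energy in the gas phase. The second of the pair yields a 15.0 kcal/mol barrier at ωB97M-V/def2-TZVP//B3LYP-D3(BJ)/def2-SVP in the gas phase, in electronic energy, above the reactant at its lowest located minimum. Beside it stands a reaction energy of -21.3 kcal/mol at ωB97M-V/def2-TZVP//B3LYP-D3(BJ)/def2-SVP in the gas phase, in electronic energy, between the reactant and the product, each at its lowest located minimum. From B3LYP-D3(BJ)/def2-SVP to ωB97M-V/def2-TZVP//B3LYP-D3(BJ)/def2-SVP the barrier, counted from the reactant at its lowest located minimum, rises by 6.0 kcal/mol; both barriers are in electronic energy in the gas phase.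

One level remains, which pairs another functional with the basis set of the geometry's own level. This last single point gives a 16.1 kcal/mol barrier at ωB97X-D/def2-SVP//B3LYP-D3(BJ)/def2-SVP in the gas phase, in electronic energy, above the reactant at its lowest located minimum. The whole step then comes out with a reaction energy of -27.1 kcal/mol at ωB97X-D/def2-SVP//B3LYP-D3(BJ)/def2-SVP in the gas phase, in electronic energy, between the reactant and the product, each at its lowest located minimum. From B3LYP-D3(BJ)/def2-SVP to ωB97X-D/def2-SVP//B3LYP-D3(BJ)/def2-SVP the barrier, counted from the reactant at its lowest located minimum, rises by 7.1 kcal/mol; both barriers are in electronic energy in the gas phase.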